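What does it cost to get from the substrate and the pyridone to the two products drawn here? The step as drawn is `CCCC[C@H](NC(=O)[C@@H](CN)[NH2+:2][C@:1](Oc1ccccc1)(OC(C)(C)C)[O-:4])C(=O)O.c1cc[nH:10][c:8](=[O:11])c1>>CCCC[C@H](NC(=O)[C@@H](CN)[NH:2][C@:1](Oc1ccccc1)(OC(C)(C)C)[OH:4])C(=O)O.c1cc[n:10][c:8]([OH:11])c1`. What happens here is a proton relay through 2-pyridone that turns a zwitterionic tetrahedral adduct into the neutral one.

Start with the labels. Two bonds form, O4-H10 and H2-O11, and two break, N2-H2 and N10-H10. C1 carries O4, N2, a phenoxy oxygen and a tert-butoxy oxygen. N2 sits on a carbon that also bears an aminomethyl group and the amide carbonyl. In the substrate O4 bears the negative formal charge and N2 the positive one. The pyridone holds H10 on its ring nitrogen N10, and O11 is doubly bound to C8, the carbon next to N10. On the product side the former H10 sits on O4 and the former H2 on O11, N10 bears no hydrogen, and N2 carries no charge.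

What are the bond lengths on the two sides? The reactant side has N2-H2 measuring 1.05 Å at the start of the path and an N10-H10 distance of 1.05 Å at the path's reactant end. The product side has O4-H10 at 1.00 Å at the path's end and an H2-O11 distance of 1.00 Å at the end of the path. Now the saddle point: of the two new bonds, which is the shorter there? O4-H10 in the transition state, 1.19 Å, is shorter than H2-O11, 1.28 Å. And which of the two breaking bonds is the more stretched? N10-H10 at the saddle point, 1.29 Å, is longer than N2-H2, 1.22 Å.

Lengths alone do not fully describe the bonding, so a second measure is needed. For that measure, GFN2-xTB gave the Wiberg bond orders. The forming bonds show a bond order of 0.46 for O4-H10 at the transition state and a bond order of 0.36 for H2-O11. The breaking bonds show a bond order of 0.52 for N2-H2 and a bond order of 0.41 for N10-H10. What about the two heavy-atom bonds beside the moving hydrogens, C1-O4 and O11-C8? The saddle point has a bond order of 1.14 for C1-O4 and a bond order of 1.33 for O11-C8.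

That leaves the cost. Here numbers mean gas-phase free energy (low modes treated after Grimme, 298 K, 1 atm), measured from the path's first minimum, except where stated; in that minimum the molecules form one complex. The energies and structures were computed with OrbMol v2, which is a neural network potential. For this relay the computation gives a barrier that comes to 2.1 kcal/mol. And how do the two sides compare? The step closes with a reaction energy of -1.5 kcal/mol from the first minimum to the last, where the products lie together as one complex. The path began from a single initial conformer. The potential imitates ωB97M-V with def2-TZVPD. The energy of the saddle point was lowered by three tenths of a kcal/mol, a shift fitted to DFT on related steps.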